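`[BH3-:3][NH3+:6].C/[N:7]=[CH:8]/CC1CCC1`

Next to the reacting atoms of the imine stand a methyl group on N7 and, on C8, a methylene group that links to a cyclobutane ring: `[BH3-:3][NH3+:6].C/[N:7]=[CH:8]/CC1CCC1>>[BH2:3][NH2:6].C[NH:7][CH2:8]CC1CCC1`. The step drawn here, read from left to right, is a transfer of two hydrogens from an amine borane to an imine. In the amine borane `[BH3-:3][NH3+:6]`, a single bond joins B3 to N6. B3 bears three hydrogens, H3 among them, and a formal negative charge; N6 bears three hydrogens, H6 among them, and a formal positive charge. In the imine `C/[N:7]=[CH:8]/CC1CCC1`, a double bond joins N7 to C8, and C8 carries one hydrogen. B3-H3 and H6-N6 break; H3-C8 and H6-N7 form. C8-N7 drops to a single bond. The amine `C[NH:7][CH2:8]CC1CCC1` has one hydrogen on N7 and two on C8; `[BH2:3][NH2:6]` has two hydrogens on B3, two on N6, and no formal charges. Counted from the separated molecules: electronic energies, gas phase, geometries from B3LYP-D3(BJ)/def2-SVP throughout. This step's barrier reads 4.6 kcal/mol at B3LYP-D3(BJ)/def2-SVP and 9.0 kcal/mol at B3LYP-D3(BJ)/def2-TZVP, a move by +4.4 kcal/mol. Its class, 73 steps computed alike, has a median of +4.5 kcal/mol for that change, with eight of ten from +4.1 kcal/mol to +6.0 kcal/mol: this step lies inside that span. Take the barrier at B3LYP-D3(BJ)/def2-SVP of a next step computed alike and add the median of its class; the barrier at B3LYP-D3(BJ)/def2-TZVP should lie within 1.5 kcal/mol of that: it held in eight of ten or more of these steps. This step's own barriers, 4.6 kcal/mol at B3LYP-D3(BJ)/def2-SVP and 9.0 kcal/mol at B3LYP-D3(BJ)/def2-TZVP, differ by 4.4 kcal/mol; the class's median added gives a sum of 9.1 kcal/mol, 0.1 kcal/mol away: within the allowance. This step is one of the 73 steps counted.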